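`CO[C:6]([O:3][CH2:8][C:4](c1ccccc1)=[CH2:5])=[S:1]>>CO[C:6](=[O:3])[S:1][CH2:5][C:4](c1ccccc1)=[CH2:8]`

`CO[C:6]([O:3][CH2:8][C:4](C1CCCC1)=[CH2:5])=[S:1]>>CO[C:6](=[O:3])[S:1][CH2:5][C:4](C1CCCC1)=[CH2:8]`

The two reactions shown share their class: either one, taken from left to right as drawn, is a [3,3] rearrangement of an O-allylic thiono compound to the S-allylic thiolo compound, drawn as one step.

One group separates the two structures: the phenyl member carries a phenyl ring on C4, where the cyclopentyl member carries a cyclopentyl ring. The left-hand side of each reaction is the thiono compound. There, S1 is doubly bonded to C6, O3 links C6 to the methylene carbon C8, and C4 bears the terminal methylene carbon C5. The right-hand side is the thiolo compound. Here, O3 is the doubly bonded atom on C6, S1 links C6 to the methylene carbon C5, and C4 bears the terminal methylene carbon C8. In both reactions, S1-C5 forms and O3-C8 breaks. C6-O3 rises to a double bond and S1-C6 drops to a single bond, while C8-C4 rises to a double bond and C4-C5 drops to a single bond. The varied group sits on C4 on each side. C4 is thus itself an atom whose bonds change, through C8-C4 and C4-C5, and it stands next to C5 and C8, the carbon atoms of the bond formed and the bond broken. S1, O3 and C6 lie further off.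

What is compared throughout is the electronic reaction energy in the gas phase; at neither level is a structure relaxed again: reactants and products stand as optimised at B3LYP-D3(BJ)/def2-SVP; both reaction energies are defined alike: the difference between the reactant and the product, each at its lowest located minimum, with the left-hand side subtracted; lower means further towards the negative; at 1.0 kcal/mol or less apart, two reaction energies are too close to call. At B3LYP/def2-SVP the reaction energy of the phenyl member is -14.5 kcal/mol and that of the cyclopentyl member -11.9 kcal/mol; the phenyl member's reaction energy is the lower of the two, by 2.6 kcal/mol. At B3LYP-D3(BJ)/def2-SVP the phenyl member shows a reaction energy of -15.0 kcal/mol, the cyclopentyl member one of -14.1 kcal/mol; the two differ by 0.9 kcal/mol: too close to call. The cyclopentyl member's reaction energy less the phenyl member's equals the energy of an exchange on paper, in which the cyclopentyl member's reaction runs forwards and the phenyl member's backwards. The shifts from B3LYP/def2-SVP to B3LYP-D3(BJ)/def2-SVP are -0.5 kcal/mol (the phenyl member) and -2.2 kcal/mol (the cyclopentyl member); the difference reads +2.6 kcal/mol at B3LYP/def2-SVP and +0.9 kcal/mol at B3LYP-D3(BJ)/def2-SVP and so changes by 1.7 kcal/mol. From 121 reactions of this class 143 pairs were formed and counted: signs aside, the median is 1.0 kcal/mol for a reaction energy's shift and 1.1 kcal/mol for a difference's change, and 2.0 kcal/mol bounds the change in eight pairs out of ten; a lower member can be named at B3LYP/def2-SVP in 73 pairs: at B3LYP-D3(BJ)/def2-SVP the same member is lower in 40, the other in 3, and the call is too close in 30; this pair was itself counted. For a pair of the class that was not counted, the difference at B3LYP/def2-SVP is kept as the estimate at B3LYP-D3(BJ)/def2-SVP, with 2.0 kcal/mol either way covering eight cases out of ten; in 40 of the 73 ranked pairs the lower member stays the same; in this class one reaction energy alone shifts no more than a difference changes: 1.0 kcal/mol against 1.1 kcal/mol in the median; the counts compare one setting with the other and give no verdict on either level. This pair: a change of 1.7 kcal/mol in the difference, within the 2.0 kcal/mol that covers eight pairs in ten; the phenyl member lies lower at B3LYP/def2-SVP, while at B3LYP-D3(BJ)/def2-SVP no lower member can be named.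

How often such an estimate holds was counted on some computed cases of the class; for further cases it may hold less often.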